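`CC[C:3](=[O:7])/[CH:5]=[C:1](/C)[O:8][C:6](=O)c1ncco1`

Left-hand structure, read along the chain: C3 is a ketone carbon with an ethyl group on it and the carbonyl oxygen O7. Next to it stands C5, an alkene carbon with one hydrogen, double-bonded to C1. C1 carries a methyl group and the oxygen O8, and O8 in turn is bonded to C6, the carbonyl carbon of an ester. The other substituent on C6 is a heterocycle. That ring has five atoms, with one nitrogen and one oxygen on either side of the carbon that links it, and none of its bonds appear among the ones that change. The whole reaction as drawn: `CC[C:3](=[O:7])/[CH:5]=[C:1](/C)[O:8][C:6](=O)c1ncco1>>CC/[C:3]([O:7][C:6](=O)c1ncco1)=[CH:5]/[C:1](C)=[O:8]`.

Compare the two ends. On the left, the ester oxygen is O8, on the carbon with the methyl group, and the ketone is at the ethyl end. On the right, C6 is bonded to O7, the ester oxygen now stands on the ethyl-bearing carbon C3, and C1 with its methyl group is the ketone carbon, with O8 as its carbonyl oxygen. So the acyl group with its ring has gone from one oxygen to the other, across a chain of three carbons: C3, C5, C1. Both sides hold one ketone, one alkene and one ester; what differs is which end has which.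

Bookkeeping: one bond forms and one breaks, both at C6, and C6 keeps its own carbonyl oxygen and its ring on both sides. The chain from O7 to O8 also has to be redrawn. Reading from O7, its four bonds run double, single, double, single on the left and single, double, single, double on the right. How high is the saddle point between these two structures?

Each number in a solvent rests on single points at the gas-phase geometries, in electronic energy at B3LYP-D3(BJ)/def2-SVP, and is set against the gas phase; the barrier is counted from the minimum at the reactant end of the path; up to 0.5 kcal/mol counts as about the same. For the acyl shift from O8 to O7 the calculation finds a barrier of 14.1 kcal/mol in the gas phase. The conductor-like model lowers the barrier by 0.2 kcal/mol in acetonitrile and lowers it by 0.1 kcal/mol in toluene: both count as about the same as in the gas phase. SMD lowers the barrier by 0.4 kcal/mol in acetonitrile and lowers it by 0.3 kcal/mol in toluene: both count as about the same as in the gas phase. Which of the two continuum models is used, the conductor-like one or SMD, moves the barrier by no more than 0.5 kcal/mol for either solvent. By charge is meant the IAO charge. The labelled atoms are, as drawn, the ketone carbon C3 with its oxygen O7, the alkene carbon C5, the carbon C1 with its oxygen O8, and the ester carbonyl carbon C6; O7-C6 forms, O8-C6 breaks, C3-C5 rises to a double bond, C1-O8 rises to a double bond, O7-C3 drops to a single bond, and C5-C1 drops to a single bond. At the transition state the labelled atoms bear about as much charge, signs aside, as at the reactant end of the path. In every 100 steps computed alike whose labelled atoms bear about as much charge, signs aside, at the transition state, acetonitrile in the conductor-like model lowers the barrier in 46, raises it in 18 and leaves it about the same in 36: this step belongs to the 36 with about the same barrier; in SMD acetonitrile leaves this step's barrier about the same.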